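`COC(=O)[C@]1(OC(C)=O)C[C@@H:1]2[CH:9]=[N:8][C@@:3]1(C)[N:2]=[N:5]2`

The bonds that have to be broken are C3-N2 and N5-C1, and they stand in this reaction: `COC(=O)[C@]1(OC(C)=O)C[C@@H:1]2[CH:9]=[N:8][C@@:3]1(C)[N:2]=[N:5]2>>COC(=O)[C@]1(OC(C)=O)C[CH:1]=[CH:9][N:8]=[C:3]1C.[N:5]#[N:2]`. The step drawn here, read from left to right, is a retro-Diels-Alder loss of dinitrogen from the bridged adduct of an azine and an alkene or allene.

The reactant, `COC(=O)[C@]1(OC(C)=O)C[C@@H:1]2[CH:9]=[N:8][C@@:3]1(C)[N:2]=[N:5]2`, is a single bicyclic molecule with two bridgehead carbons, C1 and C3. Three bridges of two atoms each link these carbons: the nitrogen pair N2 and N5, joined by a double bond; the pair C9 and N8, also joined by a double bond; and a carbon pair made up of a methylene and a quaternary carbon. The product side holds two molecules. One is `COC(=O)[C@]1(OC(C)=O)CC=CN=C1C`, a monocycle whose six-membered ring contains a single nitrogen. The other is `[N:5]#[N:2]`, dinitrogen, built from N2 and N5.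

C3-N2 breaks and N5-C1 breaks, and these two cuts release the whole nitrogen bridge from the bicycle. No pair of atoms that stands apart in the reactant is joined on the product side. What is new lies in the bond orders as drawn: C3-N8 rises to a double bond, C1-C9 rises to a double bond, C9-N8 drops to a single bond, and N2-N5 rises to a triple bond.

C3 carries a methyl group, and C1 and C9 each carry one hydrogen. The quaternary carbon bonded to C3 carries an acetoxy group and a methyl ester. C1 and C3 are stereocentres as drawn in the reactant, and neither is a stereocentre in the product.

The geometries, the harmonic frequencies and the energies all come from one level, B3LYP-D3(BJ)/def2-SVP in the gas phase; for both reaction energies the reactant side's energy is taken off the product side's: a difference between the separate, relaxed molecules of the two sides; in this class one molecule becomes two. For this step the calculation gives a reaction energy of -31.3 kcal/mol in electronic energy and of -35.2 kcal/mol with zero-point energy: its correction is -3.9 kcal/mol. Every vibration keeps some energy even at absolute zero, its zero-point energy; where one molecule splits, some of its vibrations turn into translation and rotation of the two parts, which takes from the product side's zero-point energy. For the 8,144 computed steps of whatever class in which one molecule becomes two, the largest with 24 non-hydrogen atoms, -3.8 kcal/mol is the median correction, and from -5.0 kcal/mol to -2.4 kcal/mol lie four in five; for a step whose class is not counted, that gives: electronic reaction energy less 3.8 kcal/mol, margin 1.4 kcal/mol. Counting this class alone, 538 steps give a median correction of -4.1 kcal/mol, four in five between -4.4 kcal/mol and -3.8 kcal/mol; this step lies inside that range. The finer rule puts the reaction energy with zero-point energy of a further step of the class at its electronic reaction energy less 4.1 kcal/mol, margin 0.3 kcal/mol, that range's farthest reach from its median; neither margin says how accurate a reaction energy is at this level: each measures the spread of the correction. The coarser rule, worked on this step, gives -35.1 kcal/mol where the calculation has -35.2 kcal/mol: 0.1 kcal/mol apart, inside the coarser rule's margin of 1.4 kcal/mol. The class's rule yields -31.3 kcal/mol less 4.1 kcal/mol, that is -35.4 kcal/mol, and leaves 0.2 kcal/mol to the computed -35.2 kcal/mol: inside the class's margin of 0.3 kcal/mol; on this step the rule by the count of molecules is the closer of the two.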